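We begin with what the forecaster could see: the drawn structures and the list of bonds that change, with no computed number of any kind. We put the reaction on the board: `[CH2:7]=[CH2:5].C=C[N:8]([OH:2])[NH2:6]>>[H]/[N:6]=[N:8]/C=C.[CH3:7][CH2:5][OH:2]`. Let us name the players: partner A is `C=C[N:8]([NH2:6])[OH:2]`, which bears H6, O2, N6 and N8, and partner B is `[CH2:7]=[CH2:5]`, which bears C5 and C7. N6 carries H6 and is bonded to N8, and N8 carries the hydroxyl oxygen O2 and a vinyl group. From the drawing we can read that C7-H6 and C5-O2 form, while H6-N6 and O2-N8 break. N8-N6 rises to a double bond, and C5-C7 drops to a single bond. At the transition state the reacting atoms H6, N6, N8, O2, C5 and C7 form a ring of six atoms. What the board cannot tell us is any energy, or any distance at the saddle point.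

The forecaster reasoned that the hydrogen and the hydroxyl would travel together to the two ends of partner B. It reasoned that the weak nitrogen-oxygen bond and the strong new bonds to carbon would make the step clearly exothermic, and it judged that this would pull the transition state toward the reactant side. The forecaster thought that delivering a hydroxyl across the ring would be more demanding than delivering a hydrogen, and it argued that partner B would be unactivated. The forecaster concluded that these demands would keep the barrier up despite the driving force. The forecaster expected the hydrogen transfer to be the more advanced event, since hydrogen should move readily between nitrogen and carbon. It pictured the hydrogen a little nearer to its departing nitrogen than to the receiving carbon. The forecaster judged that the pull toward an early structure and the advanced hydrogen motion would balance in a central transition state.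

Now we turn to the calculation, and barriers are counted from the separated molecules; unless something else is named they are given in electronic energy, in the gas phase, at ωB97M-V/def2-TZVP//B3LYP-D3(BJ)/def2-SVP. The overall change between the two sides comes to a -31.9 kcal/mol reaction energy in electronic energy between the separate, relaxed molecules of the two sides at ωB97M-V/def2-TZVP//B3LYP-D3(BJ)/def2-SVP in the gas phase. How high is the climb? The barrier in electronic energy above the separated molecules in the gas phase, always with the saddle point and the minima on both sides as optimised at B3LYP-D3(BJ)/def2-SVP, comes to 42.5 kcal/mol at B3LYP-D3(BJ)/def2-SVP, 56.5 kcal/mol at M06-2X/def2-TZVP and 54.5 kcal/mol at ωB97M-V/def2-TZVP. The blind forecast of 38.0 kcal/mol for the barrier in electronic energy above the separated molecules at ωB97M-V/def2-TZVP//B3LYP-D3(BJ)/def2-SVP in the gas phase came out 16.5 kcal/mol too low.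

What does the saddle point look like? It has a single imaginary frequency of 913i cm-1, and the path has a single stage. C7-H6 makes up 59% of the stretching of the four forming and breaking bonds in the imaginary mode, and H6-N6 makes up 29% of the stretching of the four forming and breaking bonds in the imaginary mode.

We follow the hydrogen from its nitrogen. The reactant has H6-N6 measuring 1.03 Å at the reactant end of the path, and the saddle point has H6-N6 measuring 1.14 Å at the transition state. The forecast of 1.25 Å for H6-N6 came out 0.11 Å too long. On the receiving carbon, the destination is C7-H6 measuring 1.10 Å at the product end of the path, and the optimised saddle point has C7-H6 measuring 1.61 Å at the transition state. The forecast of 1.40 Å for C7-H6 came out 0.21 Å too short.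

Now the oxygen. The reactant has O2-N8 measuring 1.45 Å at the reactant end of the path, and the saddle point has O2-N8 measuring 2.15 Å at the transition state. Its new partner appears with C5-O2 measuring 1.96 Å, on the way to C5-O2 measuring 1.42 Å at the product end of the path.

How far has each bond come? Charges are IAO charges and bond orders are Wiberg bond orders in the IAO basis, at B3LYP-D3(BJ)/def2-SVP. Beside the four forming and breaking bonds stand an N8-N6 bond order of 1.54 at the transition state and a C5-C7 bond order of 1.45. O2-N8 has made 70% of its change in bond order, and C5-O2 has made 45% of its change in bond order. On the hydrogen side, H6-N6 has made 29% of its change in bond order, and C7-H6 has made 25% of its change in bond order. The forecast that the hydrogen transfer would be the more advanced event does not hold: the hydroxyl transfer is further along. As for the sequence, along the path O2-N8 changes before H6-N6, and along the path H6-N6 and C7-H6 change together. The four forming and breaking bonds have made 42% of their change in bond order on average at the transition state, with a synchronicity of 0.76 at the transition state. The blind forecast that the transition state would be central holds: this is a central transition state.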